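Read from `COc1cccc([N@@+:1](C)([CH2:7][C:5]#[CH:8])[O-:9])c1>>COc1cccc([N:1](C)[O:9][CH:8]=[C:5]=[CH2:7])c1`, the bond to be made is C8-O9 and the bond to be broken is C7-N1. As drawn, from left to right, this step is a [2,3] shift of propargylamine N-oxides to O-allenyl hydroxylamines.

What is the molecule on the left? Its centre is N1, a nitrogen with a formal positive charge and four substituents: a methyl group, an aryl ring with a methoxy group meta to N1, the oxygen O9 with a formal negative charge, and a propargyl chain. That chain runs from the methylene carbon C7 through the alkyne carbon C5 to the terminal alkyne carbon C8, which carries one hydrogen. With four different substituents, N1 is drawn as a stereocentre.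

What is the molecule on the right? N1 is a neutral nitrogen with three substituents: the methyl group, the aryl ring and O9. O9, also neutral, links N1 to C8.

What has become of the three-carbon chain? It is an allene: C5-C7 rises to a double bond, and C8-C5, a triple bond on the left, is a double bond on the right. C8 carries O9 and one hydrogen, and C7 is a methylene end with two hydrogens.

Electronic energies in the gas phase are used throughout; reaction energies are differences between the reactant and the product, each at its lowest located minimum; both levels are run on one set of geometries, from B3LYP-D3(BJ)/def2-SVP. For this step the calculation gives a reaction energy of -26.0 kcal/mol at B3LYP-D3(BJ)/def2-SVP and of -21.3 kcal/mol at B3LYP-D3(BJ)/def2-TZVP; the shift is +4.7 kcal/mol. Among the 36 steps counted for this class, the shift has a median of +4.8 kcal/mol, eight of ten from +4.1 kcal/mol to +6.2 kcal/mol; this step, one of those counted, lies inside that span. On a further step of the class, the reaction energy at B3LYP-D3(BJ)/def2-TZVP is estimated as the one at B3LYP-D3(BJ)/def2-SVP plus 4.8 kcal/mol; 1.4 kcal/mol is the margin, as far as that span reaches from the median; what the margin covers is the shift's spread among the counted steps, not the error of either level. For this step the rule yields -26.0 kcal/mol plus 4.8 kcal/mol, that is -21.2 kcal/mol, where B3LYP-D3(BJ)/def2-TZVP gives -21.3 kcal/mol; the two values lie 0.1 kcal/mol apart, inside the margin; the rule aside, 4.7 kcal/mol separates the value at B3LYP-D3(BJ)/def2-SVP from the value at B3LYP-D3(BJ)/def2-TZVP.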